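Student: If I quote a barrier for this rearrangement, how far does the number depend on the level I name with it?

Tutor: Let us start from the drawing, `CC[C@H:5]([CH:4]=[CH2:3])[O:2][C:7](N(C)C)=[CH2:9]>>CC/[CH:5]=[CH:4]/[CH2:3][CH2:9][C:7](N(C)C)=[O:2]`. In the reactant `CC[C@H:5]([CH:4]=[CH2:3])[O:2][C:7](N(C)C)=[CH2:9]`, the oxygen O2 links two carbon atoms. One is C5, which carries an ethyl group and the vinyl group C4-C3. The second is C7, which carries a dimethylamino group and the terminal methylene C9. So O2 sits in the middle of a chain of six atoms that runs from C3 through C4, C5, O2 and C7 to C9, with a methylene at each end.

Now read the product `CC/[CH:5]=[CH:4]/[CH2:3][CH2:9][C:7](N(C)C)=[O:2]`. The two ends are joined: C9-C3 forms. The link in the middle is gone: O2-C5 breaks. The remaining four bonds of the chain trade places. C7-O2 rises to a double bond, and with the dimethylamino group still on C7 that makes an amide carbonyl. C5-C4 rises to a double bond, drawn trans, with the ethyl group on C5. C9-C7 drops to a single bond. C4-C3 drops to a single bond. All of this happens in the same step, and at the saddle point the reacting atoms form a ring of six atoms, in a chair shape.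

The saddle point and the minima on both sides were optimised at B3LYP-D3(BJ)/def2-SVP in the gas phase. Every further level is a single point on those geometries. What does each of them do to the barrier, and how high does the barrier then stand?

A convention comes before any number: energies are given in electronic energy at B3LYP-D3(BJ)/def2-SVP in the gas phase, unless something else is named, and a barrier is counted from the reactant at its lowest located minimum.

Take the shifts in turn, beginning with the level that keeps the same functional name and changes the basis set. Set against B3LYP-D3(BJ)/def2-SVP, B3LYP-D3(BJ)/6-31G(d)//B3LYP-D3(BJ)/def2-SVP lowers the barrier, counted from the reactant at its lowest located minimum, by 1.5 kcal/mol, both in electronic energy in the gas phase. Next comes the level with the geometry's own basis set. Set against B3LYP-D3(BJ)/def2-SVP, PBE0-D3(BJ)/def2-SVP//B3LYP-D3(BJ)/def2-SVP raises the barrier, counted from the reactant at its lowest located minimum, by 2.2 kcal/mol, both in electronic energy in the gas phase. Then comes the level in which both parts of the name differ. Set against B3LYP-D3(BJ)/def2-SVP, M06-2X/def2-TZVP//B3LYP-D3(BJ)/def2-SVP raises the barrier, counted from the reactant at its lowest located minimum, by 5.9 kcal/mol, both in electronic energy in the gas phase.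

With the shifts told, the barriers themselves come in the same order. The geometry's own level yields a 19.0 kcal/mol barrier in electronic energy above the reactant at its lowest located minimum at B3LYP-D3(BJ)/def2-SVP in the gas phase. With the other basis set, the chair saddle point has a 17.5 kcal/mol barrier in electronic energy above the reactant at its lowest located minimum at B3LYP-D3(BJ)/6-31G(d)//B3LYP-D3(BJ)/def2-SVP in the gas phase. For the next level the single points lead to a 21.2 kcal/mol barrier in electronic energy above the reactant at its lowest located minimum at PBE0-D3(BJ)/def2-SVP//B3LYP-D3(BJ)/def2-SVP in the gas phase. For the remaining level the calculation finds a 24.9 kcal/mol barrier in electronic energy above the reactant at its lowest located minimum at M06-2X/def2-TZVP//B3LYP-D3(BJ)/def2-SVP in the gas phase.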